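Question: in the step `C[Si:3](C)(C)[C:8](c1c(F)c(F)c(F)c(F)c1F)=[O:5]>>C[Si:3](C)(C)[O:5][C:8]c1c(F)c(F)c(F)c(F)c1F`, what stands at the reacting atoms, and which bonds are new and which are gone on the product side?

The step drawn here, read from left to right, is a 1,2-shift of silicon from carbon to oxygen in an acylsilane.

Two groups sit on C8, the carbonyl carbon of the reactant: a trimethylsilyl group, attached through its silicon, Si3, and a pentafluorophenyl ring, whose six ring carbons carry five fluorine atoms and the bond to C8. O5 is the carbonyl oxygen, double-bonded to C8 and bound to no other atom. The reactant is neutral, with no formal charge on any atom. The product is an isomer of the reactant, neutral as well. Silicon sits on oxygen there: the Si3-O5 bond is new, and O5 bridges Si3 and C8. The Si3-C8 bond is gone. C8-O5 drops to a single bond. C8 has two bonds in the product, one to O5 and one to the ring, and it carries no hydrogen: as drawn it is a divalent carbon, a carbene centre, with two valence electrons unshared. One bond forms and one breaks, and silicon is the atom common to both.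

A single level serves throughout, B3LYP-D3(BJ)/def2-SVP in the gas phase, for geometries and harmonic frequencies too; both reaction energies are taken between the reactant and the product, each at its lowest located minimum, the reactant side's energy being taken off the product side's; in this class one molecule becomes another. This step's reaction energy: 28.3 kcal/mol in electronic energy, 27.4 kcal/mol with zero-point energy; the correction is -0.9 kcal/mol. Every vibration keeps some energy even at absolute zero, its zero-point energy; no molecule is gained or lost here, so the correction reflects stiffer or softer vibrations, not more or fewer of them. Whatever the class, over 14,077 computed steps in which one molecule becomes another, the largest with 26 non-hydrogen atoms, the corrections have their median at 0.0 kcal/mol; -0.9 kcal/mol to +1.8 kcal/mol holds four in five; a step of an unknown class can go by its electronic reaction energy alone, give or take 1.8 kcal/mol. For the 105 steps counted in this class alone the correction has a median of -0.7 kcal/mol and spans -0.9 kcal/mol to -0.3 kcal/mol in four cases of five; this step's own correction lies at the lower end of that range. The class's rule gives a further step's reaction energy with zero-point energy as its electronic reaction energy less 0.7 kcal/mol, give or take 0.4 kcal/mol, as far as that range reaches from the median; a margin here is on the correction alone, not on the reaction energy's own accuracy. Here the rule by the count of molecules leaves 28.3 kcal/mol as it stands, and the calculation gives 27.4 kcal/mol: a gap of 0.9 kcal/mol, inside that rule's margin of 1.8 kcal/mol. Worked with the class's median, 28.3 kcal/mol less 0.7 kcal/mol comes to 27.6 kcal/mol, 0.2 kcal/mol from the computed 27.4 kcal/mol, inside the class's margin of 0.4 kcal/mol; of the two the class's rule lands nearer.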